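I start with what is drawn: `CC[C:8]#[N+:4][CH2-:3]` and `N#CC[CH:7]=[CH2:2]`. In the first molecule, C8 carries an ethyl group and is joined to N4. N4 bears the formal positive charge. C3 is a methylene end, joined to N4, and it bears the formal negative charge. In the second molecule, C7 carries the cyanomethyl group. C2 is the terminal methylene end of the double bond. The double bond has one substituted carbon and one unsubstituted carbon. The first molecule has two reacting ends, C8 and C3. Two pairings are possible, and I write out both.

The first pairing is `CC[C:8]#[N+:4][CH2-:3].N#CC[CH:7]=[CH2:2]>>CC[C:8]1=[N:4][CH2:3][C@H:7](CC#N)[CH2:2]1`. Here C8-C2 forms and C3-C7 forms, giving `CCC1=NC[C@H](CC#N)C1`. The ethyl-bearing carbon meets the unsubstituted carbon. I call this the substituted carbon at unsubstituted carbon path.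

The second pairing is `CC[C:8]#[N+:4][CH2-:3].N#CC[CH:7]=[CH2:2]>>CC[C:8]1=[N:4][CH2:3][CH2:2][C@@H:7]1CC#N`. Here C8-C7 forms and C3-C2 forms, giving `CC[C:8]1=[N:4][CH2:3][CH2:2][C@@H:7]1CC#N`. This is the substituted carbon at substituted carbon path. Each product holds a five-membered ring. On both paths, C2-C7 drops to a single bond and N4-C8 drops from a triple to a double bond.

Now my questions. How high is the barrier on each path? Can the two barriers be told apart? How far along are the two new bonds on each path? Where do the two transition states differ?

I take the heights now. Energies are given in electronic energy at ωB97M-V/def2-TZVP//B3LYP-D3(BJ)/def2-SVP in the gas phase and a barrier is counted from the separated molecules, unless something else is named. In the calculation, the barrier in electronic energy above the separated molecules at ωB97M-V/def2-TZVP//B3LYP-D3(BJ)/def2-SVP in the gas phase on the substituted carbon at substituted carbon path, 3.1 kcal/mol, and that on the substituted carbon at unsubstituted carbon path, 3.5 kcal/mol, are about the same. As a single gap, the barrier in electronic energy above the separated molecules at ωB97M-V/def2-TZVP//B3LYP-D3(BJ)/def2-SVP in the gas phase of the substituted carbon at unsubstituted carbon path and that of the substituted carbon at substituted carbon path lie 0.4 kcal/mol apart, which counts as about the same. That gives me the verdict on the two paths: the substituted carbon at substituted carbon path and the substituted carbon at unsubstituted carbon path lie too close to name a winner.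

Next, the transition states themselves. I begin with the forming bonds. The charges are IAO charges and the bond orders are of Wiberg's kind, in the IAO basis, at B3LYP-D3(BJ)/def2-SVP. Set side by side, the two paths are about the same in the mean share of their change in bond order that the two forming bonds have made and the synchronicity, all at the transition state. Where does each saddle point stand on its path? The transition state is early in both paths. Now the pair of new bonds on each path, one path at a time. C8-C2 and C3-C7 are about equally far along at the transition state of the substituted carbon at unsubstituted carbon path. I turn to the rival pair. At the transition state of the substituted carbon at substituted carbon path, C3-C2 and C8-C7 are about equally far along.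

Now the charges, atom by atom. I take the ethyl-bearing carbon. In the computed structures, the charge on C8 at the transition state of the substituted carbon at substituted carbon path, 0.03 e, is more negative than that at the transition state of the substituted carbon at unsubstituted carbon path, 0.07 e. Then the methylene end of the same molecule. Here the charge on C3 at the transition state of the substituted carbon at unsubstituted carbon path, -0.27 e, is more negative than that at the transition state of the substituted carbon at substituted carbon path, -0.24 e. What do the two carbons of the double bond carry? The substituted carbon at unsubstituted carbon path shows C2 with a charge of -0.30 e at the transition state of the substituted carbon at unsubstituted carbon path and C7 with a charge of -0.18 e. The substituted carbon at substituted carbon path shows C2 with a charge of -0.32 e at the transition state of the substituted carbon at substituted carbon path and C7 with a charge of -0.15 e.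

I move on to the two products. How do they stand against the starting molecules? For the two rings, the reaction energy in electronic energy between the separate, relaxed molecules of the two sides at ωB97M-V/def2-TZVP//B3LYP-D3(BJ)/def2-SVP in the gas phase on the substituted carbon at substituted carbon path, -78.3 kcal/mol, is higher than that on the substituted carbon at unsubstituted carbon path, -79.9 kcal/mol.

Last, the calculation has a second pair of barriers: the barrier in electronic energy above the separated molecules at B3LYP-D3(BJ)/def2-SVP in the gas phase on the substituted carbon at substituted carbon path, 0.4 kcal/mol, and that on the substituted carbon at unsubstituted carbon path, 0.7 kcal/mol, are about the same.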